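Which groups sit on the reacting atoms of `C/[C:3]([CH:4]=[C:2]=N)=[CH:9]/O>>[H]/N=[C:2]1\[CH:4]=[C:3](C)[CH:9]1O`? Sorted by what happens to the bonds, this step stands with steps that start from one molecule, from a public data set, recomputed at one level, in which likewise a carbon-carbon bond forms, a carbon-carbon single bond becomes a double bond and two carbon-carbon double bonds become single bonds. Of a structure only the changing bonds, and which of them have an atom in common, decide on membership; 10 non-hydrogen atoms is the largest member's size. Back to the question, and you can answer it from the drawing alone. C9 carries a hydroxyl group and one hydrogen, and it is double-bonded to C3. C3 carries a methyl group and is also bonded to C4, which has one hydrogen. C4 is double-bonded to C2, and C2 has a further double bond to a nitrogen that bears one hydrogen. You are looking at one open-chain molecule, with the carbon stretch C9, C3, C4, C2 between the hydroxyl group and the nitrogen. What has to change to reach the product? The two ends of that stretch are joined: C9-C2 forms. C3-C9 drops to a single bond. C3-C4 rises to a double bond. C4-C2 drops to a single bond. And at the saddle point? There the reacting atoms form a ring of four atoms. What is new in the product? A four-membered ring of carbon atoms, in which C9 bears the hydroxyl group and its hydrogen, C3 the methyl group, C4 its hydrogen, and C2 the nitrogen outside the ring. The two barriers told here count from the minimum at the reactant end of the path; in this class one molecule passes through the saddle point; all at B3LYP-D3(BJ)/def2-SVP in the gas phase, the geometries and harmonic frequencies too. The energy that vibrations keep at absolute zero, the zero-point energy, differs between starting point and saddle point: that difference is added to the electronic barrier. For this step the calculation gives 46.2 kcal/mol in electronic energy and 44.7 kcal/mol with zero-point energy: its correction is -1.5 kcal/mol. -1.3 kcal/mol is the median correction over 344 of the class's steps, and -1.8 kcal/mol to -0.8 kcal/mol holds four in five of them; the step told here lies inside that range. For a further step of the class: its electronic barrier less 1.3 kcal/mol, margin 0.5 kcal/mol: enough in at least four of five counted steps. On this step the rule predicts 44.9 kcal/mol, the calculation finds 44.7 kcal/mol, 0.2 kcal/mol away, inside the margin.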